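Student: What has to be made and broken in `CCC[C:8]#[N+:1][N-:2]/[CH:9]=[CH:4]/C>>CCC[C:8]1=[N:1][N:2]=[CH:9][C@H:4]1C`?

Tutor: One bond has to be made, C8-C4, and no bond is drawn as breaking. That new bond joins the nitrile carbon C8 to C4, the far end of the vinyl group. The step drawn here, read from left to right, is a 1,5-electrocyclisation of an N-vinyl nitrile imine.

The rest can be read off the drawing. C8-N1 is triple on the left and double on the right. N2-C9 rises to a double bond. C9-C4 drops to a single bond. N2-N1 is drawn single on both sides. On the left, N1 carries a formal positive charge and N2 a formal negative one; on the right, neither has a formal charge. C8 bears the propyl chain, C9 a hydrogen, and C4 the methyl group, and C4 is a stereocentre on the right. The product is a five-membered ring.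

That leaves several questions open. How close are the two carbons at the transition state? How far has each bond changed there? Does charge shift at either end of the new bond? And how high is the barrier?

Take the distance. The optimised structure has C8-C4 at 2.40 Å at the transition state, set beside C8-C4 at 1.51 Å at the product end of the path.

For the next questions we need our terms: by bond order is meant the Wiberg bond order in the IAO basis, by charge the IAO charge, at B3LYP-D3(BJ)/def2-SVP. How far has the new bond come? The saddle point shows C8-C4 with a bond order of 0.32 at the transition state. C8-C4 stands at 26% of its change in bond order.

What about the other bonds in the ring? At C9 the structure has N2-C9 with a bond order of 1.37 and C9-C4 with a bond order of 1.52. At N1 it has C8-N1 with a bond order of 2.02 and N2-N1 with a bond order of 1.32.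

Now the charges at the two ends of the new bond. The calculation places -0.02 e on C8 at the reactant end of the path and 0.05 e on C8 at the transition state. For the other end, the pair is -0.19 e on C4 at the reactant end of the path and -0.19 e on C4 at the transition state.

Where does this point lie between reactant and product? The path has a single stage, and this is an early transition state.

So how high is the climb? For the energies, note that the level is ωB97M-V/def2-TZVP//B3LYP-D3(BJ)/def2-SVP in the gas phase, the energies are given in electronic energy and a barrier is counted from the minimum at the reactant end of the path, unless something else is named. The ring closure costs a barrier of 14.5 kcal/mol at ωB97M-V/def2-TZVP//B3LYP-D3(BJ)/def2-SVP in the gas phase, in electronic energy, above the minimum at the reactant end of the path.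

And where does the step end? Its end comes with a -47.9 kcal/mol reaction energy at ωB97M-V/def2-TZVP//B3LYP-D3(BJ)/def2-SVP in the gas phase, in electronic energy, between the minima at the two ends of the path.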